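`CC(=O)[N-:9][N+:8](C)=[CH2:5].c1cc([C:7]#[CH:2])co1>>CC(=O)[N:9]1[N:8](C)[CH2:5][C:7](c2ccoc2)=[CH:2]1`

`CC(=O)[N-:9][N+:8](C)=[CH2:5].N#CC[C:7]#[CH:2]>>CC(=O)[N:9]1[N:8](C)[CH2:5][C:7](CC#N)=[CH:2]1`

The pair shown is made of two reactions of a single class: each time, from left to right as drawn, a 1,3-dipolar cycloaddition of an azomethine imine to an alkyne.

Same in both: the left-hand side holds two molecules, the azomethine imine and a terminal alkyne, and the right-hand side holds one. In the azomethine imine, C5 is a methylene end double-bonded to N8; N8 carries the positive formal charge and N9 the negative one. The alkyne unit is C7-C2, with the hydrogen on C2. The right-hand side is a neutral five-membered ring, running N9, N8, C5, C7, C2. Two bonds form: C5-C7 is a new bond, and N9-C2 is a new bond. C5-N8 drops to a single bond, and C7-C2, triple on the left-hand side, stands double on the right-hand side. The 3-furyl member is the reaction drawn first, the cyanomethyl member the one drawn second. The one group changed is the group on C7: a 3-furyl group in the 3-furyl member, a cyanomethyl group in the cyanomethyl member. On both sides it sits directly on C7, an atom whose bonds change. In the 3-furyl member a ring carbon of the group is bonded to C7. In the cyanomethyl member a methylene carbon is bonded to C7, and the cyano group stands on that methylene carbon, one atom away from C7.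

The structures of reactants and products were optimised once, at B3LYP-D3(BJ)/def2-SVP, and both levels use them; lower means further towards the negative; at 1.0 kcal/mol or less apart, two reaction energies are too close to call; only the level changes; the reaction energies stay electronic and in the gas phase; either member's reaction energy is a difference between the separate, relaxed molecules of the two sides: right-hand side less left-hand side.

The 3-furyl member has a reaction energy of -61.7 kcal/mol at M06-2X/def2-TZVP, the cyanomethyl member one of -63.5 kcal/mol, so that the cyanomethyl member lies 1.8 kcal/mol lower.

The 3-furyl member's reaction energy at ωB97M-V/def2-TZVP amounts to -64.3 kcal/mol, the cyanomethyl member's to -66.3 kcal/mol; the difference comes to 2.0 kcal/mol, and the lower value belongs to the cyanomethyl member.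

The difference, the cyanomethyl member's reaction energy less the 3-furyl member's, is itself a reaction energy: that of a formal exchange, the cyanomethyl member's reaction run forwards and the 3-furyl member's run backwards.

As the level changes, the 3-furyl member's reaction energy shifts by -2.6 kcal/mol, the cyanomethyl member's by -2.8 kcal/mol: the difference goes from -1.8 kcal/mol to -2.0 kcal/mol, a change of 0.2 kcal/mol.

The count for this class covers 263 pairs built from 257 reactions: a pair's difference changes by a median of 0.3 kcal/mol, against 3.2 kcal/mol for a reaction energy alone, both as sizes; in eight pairs out of ten the change is 0.6 kcal/mol or less; ranking is possible at M06-2X/def2-TZVP for 212 pairs: at ωB97M-V/def2-TZVP the ranking comes out the same in 202, opposite in none, too close to call in 10; this pair was itself counted for the class.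

If a pair is a new one of this class, estimate the difference at ωB97M-V/def2-TZVP by the one at M06-2X/def2-TZVP; eight times out of ten the two lie within 0.6 kcal/mol; in 202 of the 212 ranked pairs the lower member stays the same; for a single reaction energy the median shift is 3.2 kcal/mol: at least twice a difference's 0.3 kcal/mol; agreement between the two settings is counted; the accuracy of either level is a separate matter.

In this pair the difference changes by 0.2 kcal/mol, within the rule's 0.6 kcal/mol; and the cyanomethyl member keeps the lower reaction energy from M06-2X/def2-TZVP to ωB97M-V/def2-TZVP.

How often such an estimate holds was counted on some computed cases of the class; for further cases it may hold less often.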